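The groups at the reacting atoms can be read straight off the drawing of the step: `CCC[C:3](/[CH:7]=[N:5]/C)=[C:4](\C)[CH3:1]>>CCC/[C:3](=[CH:7]/[NH:5]C)[C:4](C)=[CH2:1]`.

The step drawn here, read from left to right, is a [1,5] sigmatropic shift of hydrogen from a methyl group, cis to the imine carbon and facing the lone pair of nitrogen, to the nitrogen of a 1-azadiene, giving a dienamine.

The reactant is an open chain whose two double bonds, C4-C3 and C7-N5, are joined through the single bond C3-C7. C4 carries two methyl groups, and C1 is one of them, with H1 among its three hydrogens. C3 carries a propyl chain, C7 carries one hydrogen, and N5 carries a methyl group and no hydrogen. Neither side bears a formal charge, and the two molecules are isomers. The N5-H1 bond is new on the product side and the C1-H1 bond is lost: H1 passes from C1 to N5. C1-C4 rises to a double bond. C3-C7 rises to a double bond. C4-C3 drops to a single bond, and C7-N5 drops to a single bond. The product has C1 as a methylene end on C4, beside the remaining methyl group. The nitrogen of the product has three single bonds: to C7, to H1 and to its methyl group.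

By reaction energy is meant the difference between the reactant and the product, each at its lowest located minimum; electronic energies in the gas phase are used throughout; both levels are run on one set of geometries, from B3LYP-D3(BJ)/def2-SVP. At M06-2X/def2-TZVP this step's reaction energy is 5.7 kcal/mol; at ωB97M-V/def2-TZVP it is 6.4 kcal/mol: the reaction energy shifts by +0.7 kcal/mol. Within the class, over 71 counted steps, the shift has its median at +1.1 kcal/mol; +0.7 kcal/mol to +1.4 kcal/mol holds eight of ten; this step, one of those counted, lies at the lower end of that span. Given a further step of the class, add 1.1 kcal/mol to the value at M06-2X/def2-TZVP, and the result estimates its reaction energy at ωB97M-V/def2-TZVP, allowing 0.4 kcal/mol, that span's farthest reach from its median; what the margin covers is the shift's spread among the counted steps, not the error of either level. Worked on this step, 5.7 kcal/mol plus 1.1 kcal/mol makes 6.8 kcal/mol, against 6.4 kcal/mol at ωB97M-V/def2-TZVP, 0.4 kcal/mol away, inside the margin.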